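`C[S@:9](=O)c1ncco1.Clc1ccc([C:5](=[O:8])[O:3][OH:6])cc1`

Look first at the sulfur, S9: it carries a methyl group, one oxygen and an oxazole ring. Now its partner, a peracid: O6 bears H6 and is joined to O3, O3 sits on the carbonyl carbon C5, O8 is the carbonyl oxygen, and a para-chlorophenyl ring hangs on C5. Here is the whole reaction: `C[S@:9](=O)c1ncco1.Clc1ccc([C:5](=[O:8])[O:3][OH:6])cc1>>C[S@:9](=O)(c1ncco1)=[O:6].Clc1ccc([C:5]([OH:8])=[O:3])cc1`. The step drawn here, read from left to right, is an oxidation of a sulfoxide to a sulfone by a peracid.

Which bonds change? S9-O6 forms and O6-O3 breaks. O6-H6 breaks and H6-O8 forms. C5-O8 drops to a single bond, and O3-C5 rises to a double bond.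

What would you predict from the drawing alone? The forecaster reasoned that S9 would hold its lone pair tightly because of the oxygen already on it. It expected the oxazole ring to drain further density from the sulfur. It also expected the chlorine to polarise the peroxide bond favourably. The forecaster judged that the barrier would come from a balance of deactivated sulfur and activated oxidant. The forecaster argued that a weak oxygen-oxygen single bond would be traded for a strong sulfur-oxygen double bond. The step should then run steeply downhill.

How high is the climb? You need a convention first: energies are given in electronic energy at ωB97M-V/def2-TZVP//B3LYP-D3(BJ)/def2-SVP in the gas phase, unless something else is named, and a barrier is counted from the separated molecules. The calculation gives a barrier in electronic energy above the separated molecules at ωB97M-V/def2-TZVP//B3LYP-D3(BJ)/def2-SVP in the gas phase that comes to 20.0 kcal/mol. The blind forecast of 18.0 kcal/mol for the barrier in electronic energy above the separated molecules at ωB97M-V/def2-TZVP//B3LYP-D3(BJ)/def2-SVP in the gas phase was 2.0 kcal/mol too low, which counts as a hit.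

Now walk through the kinds of energy. With zero-point vibrations included, you have a barrier in electronic energy with zero-point energy above the separated molecules at ωB97M-V/def2-TZVP//B3LYP-D3(BJ)/def2-SVP in the gas phase that comes to 19.7 kcal/mol. The enthalpy of activation is the difference in enthalpy between the transition state and the starting molecules. For this step you find a barrier in enthalpy above the separated molecules at ωB97M-V/def2-TZVP//B3LYP-D3(BJ)/def2-SVP in the gas phase that comes to 19.8 kcal/mol. And the free energy? Here you meet a barrier in free energy (harmonic, 1 atm) above the separated molecules at ωB97M-V/def2-TZVP//B3LYP-D3(BJ)/def2-SVP in the gas phase that comes to 30.4 kcal/mol. Treating the low modes after Grimme gives a barrier in free energy (low modes after Grimme, 1 atm) above the separated molecules at ωB97M-V/def2-TZVP//B3LYP-D3(BJ)/def2-SVP in the gas phase that comes to 32.8 kcal/mol. The standard state comes next, with a barrier in free energy (harmonic, 1 M) above the separated molecules at ωB97M-V/def2-TZVP//B3LYP-D3(BJ)/def2-SVP in the gas phase that comes to 28.5 kcal/mol and a barrier in free energy (low modes after Grimme, 1 M) above the separated molecules at ωB97M-V/def2-TZVP//B3LYP-D3(BJ)/def2-SVP in the gas phase that comes to 30.9 kcal/mol.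

From where do you start counting? The same saddle point, taken from the complex, has a barrier in electronic energy above the complex of the two partners at ωB97M-V/def2-TZVP//B3LYP-D3(BJ)/def2-SVP in the gas phase that comes to 24.0 kcal/mol. On the free-energy side, that starting point gives a barrier in free energy (harmonic, 1 atm) above the complex of the two partners at ωB97M-V/def2-TZVP//B3LYP-D3(BJ)/def2-SVP in the gas phase that comes to 24.6 kcal/mol. Counted from the complex of the two partners the barrier in electronic energy at B3LYP-D3(BJ)/def2-SVP in the gas phase is 6.7 kcal/mol higher than counted from the separated molecules. One caution: in a basis of this size each partner borrows the other's basis functions once the two are close, which lowers the complex and the transition state by a few kcal/mol against the separated molecules (basis-set superposition).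

Where does the step lead? The step has a -69.0 kcal/mol reaction energy in electronic energy between the separate, relaxed molecules of the two sides at ωB97M-V/def2-TZVP//B3LYP-D3(BJ)/def2-SVP in the gas phase. The blind forecast of -58.0 kcal/mol for the reaction energy in electronic energy between the separate, relaxed molecules of the two sides at ωB97M-V/def2-TZVP//B3LYP-D3(BJ)/def2-SVP in the gas phase was 11.0 kcal/mol too high. The path has a -77.8 kcal/mol reaction energy in electronic energy between the minima at the two ends of the path at ωB97M-V/def2-TZVP//B3LYP-D3(BJ)/def2-SVP in the gas phase. Its ends also show a -64.1 kcal/mol reaction energy in electronic energy between the minima at the two ends of the path at B3LYP-D3(BJ)/def2-SVP in the gas phase.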